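On seeing the two structures, the forecaster thought of a carbon atom handed from oxygen to carbon over a three-atom unit. Let me walk you through that reasoning, and then through what the calculation gives.

Look at the reactant `CC1=[CH:3][O:5][C:6](N)=[CH:7]C1` yourself. It is a six-membered ring in which O5 sits between C3 and C6, and C6 carries the amino group and a double bond to C7. Now look at the product `CC1=[CH:3][CH:7]([C:6](N)=[O:5])C1`. The ring has four members, and the amide group hangs from C7. What has to change between the two pictures? C3-C7 forms and C3-O5 breaks. C6-O5 rises to a double bond, and C6-C7 drops to a single bond. The four reacting atoms C3, O5, C6 and C7 make up a ring of four at the transition state.

How high did the forecaster put the barrier? The forecaster reasoned that a shift of this kind is geometrically awkward, since the migrating carbon would have to span both ends of the three-atom unit inside a tight ring. It reasoned that the small ring of the product would add its cost at the saddle point too. The forecaster thought that the amino group on C6 would help by pushing electron density toward C7 and O5. The forecaster concluded that the barrier should be high all the same.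

And the geometry? The forecaster expected both the old and the new bond of C3 to be partly present at the saddle point. It expected the breaking bond to be stretched and the forming bond to be a little longer than that. The forecaster judged that the transition state would be central.

Now the calculation, geometry first. The saddle point shows 2.24 Å for C3-C7 and 1.98 Å for C3-O5 at the transition state. To say how much bonding is left at such distances you need a definition: by bond order is meant the Wiberg bond order in the IAO basis, by charge the IAO charge, at B3LYP-D3(BJ)/def2-SVP on the data set's geometries. With that in hand, the calculation gives a bond order of 0.43 for C3-C7 at the transition state and a bond order of 0.39 for C3-O5. On how far each has come: C3-C7 has made 43% of its change in bond order, and C3-O5 has made 62% of its change in bond order. On the pair: the two forming and breaking bonds have made 52% of their change in bond order on average.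

Next you need energies, and with them a convention: the level is B3LYP-D3/TZVP in the gas phase and the energies are given in electronic energy, unless something else is named; a barrier is counted from the reactant as the data set optimised it on its own. The RGD1 data set reports no path followed from this saddle point at a DFT level; it assigned the saddle point to this reaction with a trained classifier; the energies, at B3LYP-D3/TZVP, are the set's own, and the bond orders and charges are ours, at B3LYP-D3(BJ)/def2-SVP on the set's geometries. How high is the climb? The calculation gives a barrier of 73.4 kcal/mol in electronic energy at B3LYP-D3/TZVP in the gas phase (above the reactant as the data set optimised it on its own). For the two sides set against each other it gives a reaction energy in electronic energy at B3LYP-D3/TZVP in the gas phase (between the molecules of the two sides, each as the data set optimised it on its own) that comes to -2.8 kcal/mol. For the back reaction it gives a reverse barrier in electronic energy at B3LYP-D3/TZVP in the gas phase (above the product as the data set optimised it on its own) that comes to 76.2 kcal/mol.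

Now go through the forecast item by item. On the barrier: the blind forecast of 45.0 kcal/mol for the barrier in electronic energy at B3LYP-D3/TZVP in the gas phase (above the reactant as the data set optimised it on its own) was 28.4 kcal/mol too low. On the forming bond: the blind forecast of 2.10 Å for C3-C7 at the transition state was 0.14 Å too short, which counts as a hit. On the breaking bond: the forecast of 1.98 Å for C3-O5 was exactly right, which counts as a hit. On the position of the transition state: the blind forecast that the transition state would be central holds: the saddle point is central.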